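What could the forecaster see, and what could it not? It had the structures, the bonds that change, the level and the medium; it had no number of the calculation. Those structures are `c1c(cc(C#N)[c:8]([O-:2])c1C#N)C(=O)N1CCc2c1cccc2.[CH3:5][Br:7]>>N#Cc1[c:8](c(cc(c1)C(N1c2c(cccc2)CC1)=O)C#N)[O:2][CH3:5].[Br-:7]`. The change drawn is a displacement of halide from an alkyl halide by an aryloxide.

Reading the drawing, O2 bears the formal negative charge and is bonded to ring carbon C8. Each ring carbon beside C8 carries a cyano group, and the ring carbon para to C8 carries the amide group. C5 is the methyl carbon, bonded to Br7. O2-C5 forms and C5-Br7 breaks. What has to be worked out from that alone? The height of the barrier, and the two lengths at the saddle point.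

The forecaster reasoned that the two cyano groups and the amide carbonyl would spread the negative charge into the ring and the cyano groups. It reasoned that O2 would then have much less charge to offer. The forecaster judged that the oxygen would come close to bromide in basicity, and it concluded that the reaction would be near thermoneutral, with little driving force. The forecaster expected charge to localise partly onto O2 at the transition state, and it reasoned that this reorganisation would raise the barrier. It also assumed that the tighter transition state would cost a little more free energy. The forecaster inferred a figure for the barrier from these steps. Near-balanced energetics should give a stretched C5-Br7 and an O2-C5 well above its final length.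

Now for what can be checked. The source of geometries and energies is a neural network potential named OrbMol v2. In what follows, gas-phase free energy (low modes treated after Grimme, at 298 K and 1 atm) is meant, measured from the partners' complex, save where noted.

How large is the barrier? The computation gives a 25.8 kcal/mol barrier. The blind forecast of 19.0 kcal/mol for the barrier was 6.8 kcal/mol too low. The path started from one starting conformer.

What does the transition state look like? The three reacting atoms are arranged with O2-C5-Br7 at 175° at the saddle. GFN2-xTB supplied both the charges and the Wiberg bond orders. How far have the bonds changed? The computed structure has a bond order of 0.46 for O2-C5 at the transition state and a bond order of 0.42 for C5-Br7, beside a bond order of 1.35 for C8-O2.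

Distances have to be asked for separately. Take the bond that breaks: the computation returns C5-Br7 at 1.96 Å at the path's start. Next comes C5-Br7 at 2.56 Å in the transition state. The forecast of 2.38 Å for C5-Br7 lay 0.18 Å too short.

And the bond that forms? It comes with two numbers, O2-C5 at 1.44 Å at the path's product end and O2-C5 at 1.86 Å at the transition state. The guess of 1.97 Å for O2-C5 lay 0.11 Å too long. The potential mimics ωB97M-V in def2-TZVPD.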